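One group changes and nothing else: `CC[C:1]#[C:6]C(F)(F)F` carries an ethyl group on C1, and `FC(F)[C:1]#[C:6]C(F)(F)F` carries a difluoromethyl group on C1. The other end of the triple bond, C6, keeps its trifluoromethyl group in both. Both react with one partner, `O=[C:7]=[C:4](F)F`. I draw the reaction for the ethyl member: `O=[C:7]=[C:4](F)F.CC[C:1]#[C:6]C(F)(F)F>>CC[C:1]1=[C:6](C(F)(F)F)[C:4](F)(F)[C:7]1=O`. And for the difluoromethyl member: `O=[C:7]=[C:4](F)F.FC(F)[C:1]#[C:6]C(F)(F)F>>O=[C:7]1[C:4](F)(F)[C:6](C(F)(F)F)=[C:1]1C(F)F`. C7-C1 forms and C4-C6 forms. The product holds a four-membered ring.

I place the change now. The varied group sits directly on C1, an atom that takes on a new bond. Nothing separates it from the reacting centre. I write down three questions. What does this swap do to the barrier? What happens to the two new bonds at the transition state? Where does the step end?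

I need energies for the first one. The setting, unless another is named: electronic energy, ωB97M-V/def2-TZVP//B3LYP-D3(BJ)/def2-SVP, the gas phase, with a barrier measured from the complex of the two partners. In the calculation, going from the ethyl member to the difluoromethyl member raises the barrier in electronic energy above the complex of the two partners at ωB97M-V/def2-TZVP//B3LYP-D3(BJ)/def2-SVP in the gas phase by 2.1 kcal/mol, from 14.1 kcal/mol to 16.2 kcal/mol. I commit to that and move on.

Now the two transition states, taken one at a time. Bond orders are Wiberg bond orders in the IAO basis, at B3LYP-D3(BJ)/def2-SVP. The group stands on C1. The bond to ask about is C7-C1, and then C4-C6. Which of these two has come further with ethyl on C1? At the transition state of the ethyl member, C4-C6 is less advanced than C7-C1. Now difluoromethyl on C1: which of the two has come further there? At the transition state of the difluoromethyl member, C4-C6 is less advanced than C7-C1. Where do the saddle points sit on the path? The transition state is early in both members. How do the shares of bond change compare, bond by bond, and how evenly do the bonds change? The two members are about the same in the mean share of their change in bond order that the two forming bonds have made, the share of its change in bond order that C4-C6 has made, the share of its change in bond order that C7-C1 has made and the synchronicity, all at the transition state. I note that as the finding and go on.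

Next stop, the products. The reaction energy in electronic energy between the minima at the two ends of the path at ωB97M-V/def2-TZVP//B3LYP-D3(BJ)/def2-SVP in the gas phase for the ethyl member, -69.4 kcal/mol, and that for the difluoromethyl member, -69.5 kcal/mol, are about the same. A last pair of barriers remains. From the calculation I set a barrier of 11.5 kcal/mol in electronic energy above the complex of the two partners at B3LYP-D3(BJ)/def2-SVP in the gas phase for the ethyl member beside a barrier of 12.6 kcal/mol in electronic energy above the complex of the two partners at B3LYP-D3(BJ)/def2-SVP in the gas phase for the difluoromethyl member.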